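`C[C:2](=O)[C:3](C)(C)[C:9](C)(C)[NH2:4]`

Bonds to make and break, among C2, C3, C9 and N4, in `C[C:2](=O)[C:3](C)(C)[C:9](C)(C)[NH2:4]>>C[C:3](C)=[C:9](C)C.C[C:2](=O)[NH2:4]`. Sorted by what happens to the bonds, this step stands with steps that start from one molecule, from two public data sets, recomputed at one level, in which likewise a carbon-nitrogen bond forms, a carbon-carbon bond breaks, a carbon-nitrogen bond breaks and a carbon-carbon single bond becomes a double bond. For the class it counts which bonds change and which of them share an atom, nothing else in the molecule; no member has more than 10 non-hydrogen atoms.

C2-N4 forms, C3-C2 breaks, C9-N4 breaks, and C3-C9 rises to a double bond. The reactant, `C[C:2](=O)[C:3](C)(C)[C:9](C)(C)[NH2:4]`, is one open-chain molecule with a ketone and a primary amine on the same carbon skeleton. C2 is the ketone carbon: it carries a double-bonded oxygen and one methyl group, and its third neighbour is C3. C3 is a quaternary carbon, with two methyl groups, C2 and C9 around it and no hydrogen on it. C9 is quaternary as well, with two methyl groups, C3 and N4 as its neighbours. N4 is the amino nitrogen, with two hydrogens, and its one bond to carbon goes to C9. In the reactant C2 and N4 share no bond: they stand at the two ends of the chain C2, C3, C9, N4. At the saddle point these reacting atoms form a ring of four atoms. The step gives two molecules. One, `C[C:3](C)=[C:9](C)C`, is an alkene: C3 and C9 are joined by the new double bond, and each bears two methyl groups. The other, `C[C:2]([NH2:4])=O`, is an amide: C2 now bears N4 in place of C3.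

The two barriers are taken from the minimum at the reactant end of the path; one level serves throughout, B3LYP-D3(BJ)/def2-SVP, for geometries and harmonic frequencies too; free energies are for an ideal gas at 1 atm, 298.15 K; in this class one molecule passes through the saddle point. Three terms lead from the electronic barrier to the free energy of activation: zero-point energy, thermal enthalpy, and minus the temperature times the entropy, each as a change. For this step the calculation gives 54.8 kcal/mol in electronic energy and 52.0 kcal/mol in free energy: its correction is -2.8 kcal/mol. One molecule keeps its translation and nearly all its rotation: the entropy term alone comes to -0.1 kcal/mol. Four in five of 387 counted steps of the class show a correction from -3.4 kcal/mol to -0.8 kcal/mol, median -1.9 kcal/mol; this step's correction lies inside that range. A margin of 1.5 kcal/mol around the electronic barrier less 1.9 kcal/mol took in at least four in five of these steps: keep it for a further step. Checked on this step itself: 52.9 kcal/mol from the rule, 52.0 kcal/mol from the calculation, a distance of 0.9 kcal/mol, inside the margin.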